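`C/[N:3]=[C:8](C)/[CH:4]=[CH:1]/N`

A methyl group sits on N3 and another on C8, a double bond joins these two atoms, and the amino group stands on C1, which is joined by a double bond to C4: `C/[N:3]=[C:8](C)/[CH:4]=[CH:1]/N>>C[N:3]1[C:8](C)=[CH:4][C@H:1]1N`.

The class of this step gathers steps that start from one molecule, drawn from a public data set and recomputed at one level, in each of which, as here, a carbon-nitrogen bond forms, a carbon-carbon single bond becomes a double bond, a carbon-carbon double bond becomes a single bond and a carbon-nitrogen double bond becomes a single bond. The sorting looks at the changing bonds and at which of them share an atom, at nothing beyond in the molecule; the members hold up to 9 non-hydrogen atoms.

Reactant and product are isomers, with one molecule on each side of the arrow. The reactant is an open chain in which the row N3, C8, C4, C1 has a double bond at each end and the single bond C8-C4 in the middle. The two end atoms of this row are the ones that join. N3 bears its methyl group and no hydrogen, C1 bears one hydrogen beside the amino group, C4 bears one hydrogen and C8 bears none. The C1-N3 bond forms and closes the chain on itself. C4-C1 drops to a single bond, C8-C4 rises to a double bond, and C8-N3 drops to a single bond. The product is a ring of four atoms, one nitrogen and three carbons, with its one double bond now between C8 and C4. N3 has three single bonds, and C1 has become a stereocentre that bears two nitrogens, the ring nitrogen and that of the amino group.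

B3LYP-D3(BJ)/def2-SVP, gas phase, for energies, geometries and harmonic frequencies alike; in this class one molecule passes through the saddle point, and both barriers count from the minimum at the reactant end of the path. Vibrations keep half a quantum each even at absolute zero: the zero-point energy; its change on the way to the saddle point goes into the barrier. This step's barrier: 33.6 kcal/mol in electronic energy, 33.1 kcal/mol with zero-point energy; the correction is -0.5 kcal/mol. In the 212 steps counted for this class the median correction is -1.3 kcal/mol, four in five from -2.0 kcal/mol to -0.8 kcal/mol; this step's correction lies over that range. With 1.3 kcal/mol taken off, the electronic barrier met the barrier with zero-point energy within 0.7 kcal/mol in at least four of five counted steps; the same serves for a further step of the class. Here: 32.3 kcal/mol with the median correction, 33.1 kcal/mol by the calculation: 0.8 kcal/mol apart, outside the margin.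

How often such an estimate holds was counted on some computed cases of the class; for further cases it may hold less often.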